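Which bonds have to be made and which broken, label by label, in `CO[c:2]1o[cH:8][cH:4][cH:1]1.C1CC1[CH:3]=[O:9]>>CO[C@:2]12O[C@H:8]([CH:4]=[CH:1]1)[O:9][C@H:3]2C1CC1`? As drawn, from left to right, this step is a hetero-Diels-Alder reaction of a diene with a heterodienophile. Two bonds form: C2-C3 and C8-O9. Which bond breaks outright? None does; every other change is a change of order. What is the diene? It is the furan on the left, a ring of five atoms: C2, C1, C4, C8 and the ring oxygen. As drawn, C2-C1 and C4-C8 are its double bonds, and C1-C4 is the single bond between them. What sits at the ends of this diene? C2 bears the methoxy group and the ring oxygen, and C8 bears a hydrogen and the same ring oxygen. That one oxygen links the two ends. And the heterodienophile? It is cyclopropanecarbaldehyde, with its C3-O9 double bond. C3 bears a hydrogen and the cyclopropyl group, and O9 bears nothing else. Now pair the ends as the drawing does: C2 goes to C3, and C8 goes to O9. C3-O9 drops to a single bond. C2-C1 and C4-C8 each drop to a single bond, and C1-C4 rises to a double bond. What is new in the product? A new ring runs through C2, C1, C4, C8, O9 and C3, and the furan's oxygen now bridges C2 and C8 across it. C2 now bears two oxygens, C1 and C3; C8 bears two oxygens, C4 and its hydrogen; C3 bears O9, C2, its hydrogen and the cyclopropyl group. On geometries from B3LYP-D3(BJ)/def2-SVP throughout: electronic energies in the gas phase, with barriers from the separated molecules. The transition state computed for this step is the exo one; the endo one lies lower in energy. This step's barrier reads 31.8 kcal/mol at M06-2X/def2-TZVP and 30.6 kcal/mol at ωB97M-V/def2-TZVP, a move by -1.2 kcal/mol. Of its class 638 steps are computed alike: for them that move has a median of -0.2 kcal/mol, and eight of ten lie between -1.2 kcal/mol and +0.8 kcal/mol: this step lies at the lower edge of that span. Between M06-2X/def2-TZVP and ωB97M-V/def2-TZVP the class's median move is small, -0.2 kcal/mol: on a next step of this class computed alike it is the allowance that counts: 1.0 kcal/mol around the barrier at M06-2X/def2-TZVP with the median added, as in eight of ten or more of these steps. Held against this step: the sum, 31.6 kcal/mol, lies 1.0 kcal/mol from the barrier at ωB97M-V/def2-TZVP, 30.6 kcal/mol: inside the allowance.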